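In the step `C[N:5]=[CH2:9].C[CH:8](C)[CH:10]([OH:3])[NH2:4]>>[O:3]=[CH:10][NH2:4].C[NH:5][CH2:9][CH:8](C)C`, two bonds have to be made, C8-C9 and H3-N5, and two have to be broken, C10-C8 and O3-H3. C8, the carbon that carries the two methyl groups, leaves C10 and ends up on C9. H3 leaves O3 and ends up on N5. C10-O3 rises to a double bond, and C9-N5 drops to a single bond. Among the heavy atoms, C10 is bonded to O3, N4 and C8 on the left side of the drawing, and to O3 and N4 alone on the right. N5 carries its methyl group and C9 on the left, and on the right it holds the former H3 as well. The products are `[NH2:4][CH:10]=[O:3]`, which keeps C10, O3 and N4, and `C[NH:5][CH2:9][CH:8](C)C`, which gathers C8, C9, N5 and H3.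

All of these changes belong to one step. At its saddle point, six of the seven named atoms form a ring: C8, C9, N5, H3, O3 and C10. N4 stands outside that ring. The saddle point and the minima on both sides were optimised at B3LYP-D3(BJ)/def2-SVP. Every other level named here is a single point on those same geometries. Unless something else is named, an energy here is an electronic energy at B3LYP-D3(BJ)/def2-SVP in the gas phase, and a barrier is counted from the separated molecules. How high is the barrier at each level? What happens to the number once the dispersion term is taken out, and what happens once the level changes to M06-2X/def2-TZVP or ωB97M-V/def2-TZVP?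

Starting with the dispersion term, at B3LYP-D3(BJ)/def2-SVP, in electronic energy, the D3(BJ) dispersion term lowers the barrier, counted from the separated molecules, by 7.7 kcal/mol. Two further levels remain. Going from B3LYP-D3(BJ)/def2-SVP to M06-2X/def2-TZVP//B3LYP-D3(BJ)/def2-SVP, in electronic energy in the gas phase, raises the barrier, counted from the separated molecules, by 12.5 kcal/mol. For the last of them, going from B3LYP-D3(BJ)/def2-SVP to ωB97M-V/def2-TZVP//B3LYP-D3(BJ)/def2-SVP, in electronic energy in the gas phase, raises the barrier, counted from the separated molecules, by 13.0 kcal/mol.

Now the barriers themselves, in the same order of levels. The level of the geometries has a 51.6 kcal/mol barrier in electronic energy above the separated molecules at B3LYP-D3(BJ)/def2-SVP in the gas phase. Taking the dispersion term out leaves a 59.3 kcal/mol barrier in electronic energy above the separated molecules at B3LYP/def2-SVP//B3LYP-D3(BJ)/def2-SVP in the gas phase. Next stands a 64.2 kcal/mol barrier in electronic energy above the separated molecules at M06-2X/def2-TZVP//B3LYP-D3(BJ)/def2-SVP in the gas phase. The calculation closes this series with a 64.7 kcal/mol barrier in electronic energy above the separated molecules at ωB97M-V/def2-TZVP//B3LYP-D3(BJ)/def2-SVP in the gas phase.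

What separates the products from the reactants at these levels? The level of the geometries has a reaction energy of -23.6 kcal/mol in electronic energy between the separate, relaxed molecules of the two sides at B3LYP-D3(BJ)/def2-SVP in the gas phase. Taking the dispersion term out leaves a reaction energy of -24.0 kcal/mol in electronic energy between the separate, relaxed molecules of the two sides at B3LYP/def2-SVP//B3LYP-D3(BJ)/def2-SVP in the gas phase. Next stands a reaction energy of -19.5 kcal/mol in electronic energy between the separate, relaxed molecules of the two sides at M06-2X/def2-TZVP//B3LYP-D3(BJ)/def2-SVP in the gas phase. The series closes with a reaction energy of -20.7 kcal/mol in electronic energy between the separate, relaxed molecules of the two sides at ωB97M-V/def2-TZVP//B3LYP-D3(BJ)/def2-SVP in the gas phase.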